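`C1C[N+:5]([O-:2])=[CH:4]C1.CC[CH:6]=[S:7]`

Study notes, nitrone step. Five atoms make up the ring where the bonds change: O2, N5 and C4 from one partner, C6 and S7 from the other. The reaction as drawn: `C1C[N+:5]([O-:2])=[CH:4]C1.CC[CH:6]=[S:7]>>CC[C@@H:6]1[O:2][N:5]2CCC[C@@H:4]2[S:7]1`. The step drawn here, read from left to right, is a 1,3-dipolar cycloaddition of a nitrone to a thiocarbonyl group.

Left side first. `[O-:2][N+:5]1=[CH:4]CCC1` is a ring of five atoms: N5, C4 and three methylene carbons. N5 carries the formal plus charge and O2 the formal minus charge, with O2 hanging off N5 by a single bond. C4 is joined to N5 by a double bond and carries one hydrogen. The other partner, `CC[CH:6]=[S:7]`, is an open chain: C6 is double bonded to S7 and carries one hydrogen and an ethyl group.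

On the right, `CC[C@@H:6]1[O:2][N:5]2CCC[C@@H:4]2[S:7]1` has two rings of five atoms sharing the C4-N5 bond: the old ring, and a new one running O2, N5, C4, S7, C6. In that new ring S7 sits between C4 and C6, and O2 between N5 and C6. C6 keeps its ethyl group and its hydrogen; C4 keeps its hydrogen. The formal charges are gone, and C4 and C6 are now stereocentres.

So two bonds must form, C4-S7 and O2-C6. C4-N5 drops to a single bond, and S7-C6 drops to a single bond. O2-N5 is drawn single on both sides. The transition state here is endo: the ethyl group on C6 points to the side of N5.

Conventions for these notes come next. Unless something else is named, barriers are counted from the complex of the two partners and given in electronic energy, in the gas phase, at B3LYP-D3(BJ)/def2-SVP. By bond order is meant the Wiberg bond order in the IAO basis.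

Where does the transition state lie? The transition state is reached at 40% of the stretch of the path in which the bonds change. The pairs to watch there are C4 with S7 and O2 with C6: once 40% of the stretch of the path in which the bonds change lies behind, the electronic energy at B3LYP-D3(BJ)/def2-SVP in the gas phase has come to 2.5 kcal/mol above the complex of the two partners; C4-S7 measures 2.54 Å (bond order 0.31), O2-C6 measures 1.97 Å (0.42).

How high is the climb to that saddle point? The calculation gives a barrier of 2.5 kcal/mol above the complex of the two partners, in electronic energy at B3LYP-D3(BJ)/def2-SVP in the gas phase. Next to it stands a barrier of 2.9 kcal/mol above the complex of the two partners, in electronic energy at ωB97M-V/def2-TZVP//B3LYP-D3(BJ)/def2-SVP in the gas phase.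

How far have the two forming bonds come at the transition state, going by bond order? The two forming bonds have made 34% of their change in bond order at the transition state, on average: by that measure (under 40% early, over 60% late) it is early; where it lies on the way, in per cent of the stretch, is another measure. Along the path the bonds change in one stage.

How do C4-S7 and O2-C6 stand near the close of the stretch of bond change? Once 96% of the stretch of the path in which the bonds change lies behind, the electronic energy at B3LYP-D3(BJ)/def2-SVP in the gas phase has come to 12.1 kcal/mol below the complex of the two partners; C4-S7 measures 2.01 Å (bond order 0.83), O2-C6 measures 1.47 Å (0.90). At 96% of that stretch the path is not yet at its end: the energy there lies 3.2 kcal/mol above the minimum at the product end of the path. For the whole step the calculation has a reaction energy of -15.3 kcal/mol between the minima at the two ends of the path, in electronic energy at B3LYP-D3(BJ)/def2-SVP in the gas phase.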